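The groups on and next to the reacting atoms can be read off the labelled reaction: `C[C@H:5]1[CH:8]=[C:9](c2ccc(C#N)cc2)[CH2:3][S:6]1(=O)=O>>C/[CH:5]=[CH:8]/[C:9](c1ccc(C#N)cc1)=[CH2:3].O=[S:6]=O`. S6 carries two oxygen atoms, each drawn with a double bond, and is bonded to two unlike carbons, C5 and C3. C5 bears a methyl group and one hydrogen, and it is a stereocentre, drawn as a single configuration. C3 is a methylene carbon with two hydrogens. Next to C5 stands C8, which bears one hydrogen. Next to C3 stands C9, which bears a phenyl ring with a cyano group para to the point of attachment. C8 and C9 are joined by the double bond of the ring, and C8 lies between the carbon with the methyl group and the carbon with the aryl group.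

The step drawn here, read from left to right, is a cheletropic loss of sulfur dioxide from a 3-sulfolene to a diene.

In the reactant `C[C@H:5]1[CH:8]=[C:9](c2ccc(C#N)cc2)[CH2:3][S:6]1(=O)=O`, the atoms S6, C5, C8, C9 and C3 make up a five-membered ring, and the step opens that ring at both of its bonds to sulfur. C5-S6 breaks and C3-S6 breaks. These are the two bonds lost in the step, and S6 leaves with its two oxygens as `O=S=O`. No new connection between atoms arises: the four carbons stay joined in the sequence C5, C8, C9, C3, and the bonding among them is redistributed. C5-C8 rises to a double bond. C9-C3 rises to a double bond. C8-C9 drops to a single bond. The result is the diene `[CH2:3]=[C:9](/[CH:8]=[CH:5]/C)c1ccc(C#N)cc1`, an open chain with C3 as its methylene end. C9 still carries the aryl group, and C5 still carries the methyl group. C5 is now a doubly bonded carbon and no longer a stereocentre, and the product is drawn with the methyl group and C9 trans across C5-C8. C8 keeps its hydrogen and C3 keeps its two. The phenyl ring, the cyano group and the methyl group are drawn alike on both sides of the reaction. One molecule thus gives two, and every atom of the reactant is found in one of them.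

Counted from the minimum at the reactant end of the path, the energies are electronic, at B3LYP-D3(BJ)/def2-SVP in the gas phase; how far a bond has come is measured by the share made of its change in Wiberg bond order from end to end of the path. 19.0 kcal/mol is the barrier, +1.6 kcal/mol the reaction energy. At the saddle point C5-S6 measures 2.48 Å (bond order 0.27) and C3-S6 measures 2.10 Å (bond order 0.48). At the saddle point the two breaking bonds have come 51% of their way on the mean; its class, 408 steps computed alike, has a median of 54%, with eight of ten from 50% to 58%: this step lies at the lower edge of that span, within a point of its end. Up to a reaction energy of +1.1 kcal/mol, their median, these steps make up the half with the lower reaction energies, with saddle points at a median of 54%; the other half at 55%: within a point of each other: in this class the two halves do not part; this step is of the half with the higher reaction energies. Its class beside two others computed alike, in the order of their median reaction energies; each gives that median and the median of how far the bonds have come at the saddle points: 1,461 steps of the kind a 1,3-dipolar cycloaddition of a nitrile oxide to an alkene: -34.6 kcal/mol, 26%; 2,117 steps of the kind a Claisen-type [3,3]-sigmatropic rearrangement of an allyl vinyl or allyl aryl ether, sulfide or amine: -16.3 kcal/mol, 44%; this step's own class, 408 steps: +1.1 kcal/mol, 54%. On a next step of this step's class allow for 4 points to either side of the class's median: eight of ten or more of its steps lie within that. With the geometries unchanged, a better level, ωB97M-V/def2-TZVP, gives this step a barrier of 32.1 kcal/mol and a reaction energy of +13.1 kcal/mol. At ωB97M-V/def2-TZVP the median reaction energy for this step's class would be about +14 kcal/mol in place of +1.1 kcal/mol. At ωB97M-V/def2-TZVP the median reaction energy for the 1,3-dipolar cycloaddition of a nitrile oxide to an alkene would be about -45 kcal/mol in place of -34.6 kcal/mol.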